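`C[C:7]#[N+:9][N-:2]c1ccc([N+](=O)[O-])cc1.FC(F)(F)[N:4]=[CH2:8]`

One position changes in this series: the ring carbon opposite the one bonded to N2, on the benzene ring of the first reactant. Four groups are tried there, nitro, methoxy, cyano and fluoro, and everything else in the two reactants stays as it is. The nitro member is drawn in full as `C[C:7]#[N+:9][N-:2]c1ccc([N+](=O)[O-])cc1.FC(F)(F)[N:4]=[CH2:8]>>C[C:7]1=[N:9][N:2](c2ccc([N+](=O)[O-])cc2)[CH2:8][N:4]1C(F)(F)F`. The first reactants of the other three are `CC#[N+][N-]c1ccc(OC)cc1` for methoxy, `CC#[N+][N-]c1ccc(C#N)cc1` for cyano and `CC#[N+][N-]c1ccc(F)cc1` for fluoro, and each meets the same second reactant, `C=NC(F)(F)F`.

All four members share one event. Reading the labelled reaction, C7, which carries a methyl group, bonds to N4, which carries the trifluoromethyl group, and N2 bonds to C8, the methylene end of the second reactant. Two bonds form, C7-N4 and N2-C8, in the same step. N4-C8 drops to a single bond, and C7-N9, drawn triple in the reactant, is drawn double in the product. The atoms C7, N9, N2, C8 and N4 make up the five-membered ring of the product, `CC1=NN(c2ccc([N+](=O)[O-])cc2)CN1C(F)(F)F`.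

Where does the variation sit? N2 is the one reacting atom bonded to the benzene ring, and the varied group stands across that ring from it. The group is bonded to none of C7, N9, N2, C8 or N4, and the whole benzene ring lies between it and them. As drawn, the four groups fall into two pairs. Nitro and cyano each hold a multiple bond within the group, nitro attached to the ring through nitrogen and cyano through carbon. Methoxy and fluoro hold only single bonds, attached through oxygen and through fluorine.

Three questions are open. How high is the barrier for each group? Does any other quantity change from member to member along with it? And what does the transition state itself look like in each of the four?

The level is ωB97M-V/def2-TZVP//B3LYP-D3(BJ)/def2-SVP in the gas phase, the energies are given in electronic energy and a barrier is counted from the separated molecules, unless something else is named. Begin with the barrier. Among the four groups, in rising order of the barrier in electronic energy above the separated molecules at ωB97M-V/def2-TZVP//B3LYP-D3(BJ)/def2-SVP in the gas phase: the methoxy member, -4.1 kcal/mol, and the fluoro member, -3.7 kcal/mol, about the same; the cyano member, -2.4 kcal/mol, and the nitro member, -1.9 kcal/mol, about the same. Across the series the calculation finds a range of 2.2 kcal/mol between the lowest and the highest value of the barrier in electronic energy above the separated molecules at ωB97M-V/def2-TZVP//B3LYP-D3(BJ)/def2-SVP in the gas phase in the series. Beside it stands a range of 1.6 kcal/mol between the lowest and the highest value of the barrier in electronic energy above the separated molecules at B3LYP-D3(BJ)/def2-SVP in the gas phase in the series.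

Now one quantity at a time. Does the reaction energy shift between the members along with the barrier? Every member forms the same ring and the same two bonds, and differs from the others by the group across the benzene ring. In rising order of the reaction energy in electronic energy between the separate, relaxed molecules of the two sides at ωB97M-V/def2-TZVP//B3LYP-D3(BJ)/def2-SVP in the gas phase: the methoxy member, -65.8 kcal/mol, and the fluoro member, -65.7 kcal/mol, and the cyano member, -65.2 kcal/mol, and the nitro member, -64.9 kcal/mol, about the same.

Next come the distances. Each member has two forming distances at the transition state, C7-N4 and N2-C8. Do the two differ, and does the gap stay the same when the group changes? For the pair that holds only single bonds, N2-C8 at the transition state of the methoxy member, 2.19 Å, is shorter than C7-N4, 2.30 Å, and N2-C8 at the transition state of the fluoro member, 2.19 Å, is shorter than C7-N4, 2.29 Å. For the pair with a multiple bond in the group, N2-C8 at the transition state of the cyano member, 2.20 Å, is shorter than C7-N4, 2.27 Å, and C7-N4 at the transition state of the nitro member, 2.27 Å, is longer than N2-C8, 2.20 Å.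

How much of the new bonding is in place at that point? Bond orders are Wiberg bond orders in the IAO basis, at B3LYP-D3(BJ)/def2-SVP. The transition state is early in all four members. Member by member, the two forming bonds have made 24% of their change in bond order on average at the transition state of the nitro member, and the two forming bonds have made 25% of their change in bond order on average at the transition state of the methoxy member. For the two remaining groups, the two forming bonds have made 24% of their change in bond order on average at the transition state of the cyano member, and the two forming bonds have made 24% of their change in bond order on average at the transition state of the fluoro member.

How evenly do the two new bonds change? The calculation assigns a synchronicity of 0.81 at the transition state of the nitro member and a synchronicity of 0.76 at the transition state of the methoxy member. For the two remaining groups it assigns a synchronicity of 0.82 at the transition state of the cyano member and a synchronicity of 0.79 at the transition state of the fluoro member.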